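Bonds to make, read off `[CH2:9]=[N+:3]=[N-:4].C/[CH:5]=[CH:6]/C>>C[C@H:5]1[CH2:9][N:3]=[N:4][C@@H:6]1C`: C9-C5 and N4-C6. The step drawn here, read from left to right, is a 1,3-dipolar cycloaddition of a diazo compound to an alkene.

Two more bonds change as drawn: C9-N3 drops to a single bond, and C5-C6 drops to a single bond. Nothing comes apart here, and no atom leaves either partner.

Now the partners. The three-atom one is diazomethane, `[CH2:9]=[N+:3]=[N-:4]`, a chain running C9, N3, N4. C9 is a methylene end with two hydrogens, double-bonded to N3. N3 carries a formal plus charge. N4 is the terminal nitrogen, with a formal minus charge and no other atom beyond N3. The two ends of this chain differ: carbon at one, nitrogen at the other.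

The other partner is the alkene `C/[CH:5]=[CH:6]/C`. C5 and C6 are its two double-bonded carbons. Each carries one hydrogen and one methyl group, and the two methyl groups are trans across the double bond. Both alkene carbons carry the same groups, so only the labels tell them apart: C5 is the one that meets C9, and C6 is the one that meets N4.

At the saddle point the reacting atoms C9, C5, C6, N4 and N3 form a ring of five atoms.

The product, `C[C@H:5]1[CH2:9][N:3]=[N:4][C@@H:6]1C`, is neutral and has a new five-membered ring. C5 and C6 each keep their hydrogen and methyl group, now as ring carbons with the methyl groups trans, and C9 is a ring methylene. The link between the two nitrogens is drawn double on both sides of the arrow.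

Barriers from the separated molecules, in electronic energy, in the gas phase, on geometries optimised at B3LYP-D3(BJ)/def2-SVP. From B3LYP-D3(BJ)/def2-SVP to ωB97M-V/def2-TZVP this step's barrier goes from 15.4 kcal/mol to 19.0 kcal/mol: by +3.6 kcal/mol. Among the 639 steps of its class computed alike the median move is +4.0 kcal/mol; between +3.2 kcal/mol and +5.8 kcal/mol lie eight of ten: this step lies inside that span. Add the class's median to a barrier at B3LYP-D3(BJ)/def2-SVP: in eight of ten or more of these steps the sum lay within 1.8 kcal/mol of the barrier at ωB97M-V/def2-TZVP; on a next step of the class allow for as much. For this step the sum is 19.4 kcal/mol and the barrier at ωB97M-V/def2-TZVP 19.0 kcal/mol: 0.4 kcal/mol apart, within the allowance; with nothing added the two barriers lie 3.6 kcal/mol apart; this step is itself among the 639 steps counted.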